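`C=C/[CH:8]=[N+:5](/C)[CH2-:1].C[C:6]#[C:3]CO>>C=C[C@@H:8]1[N:5](C)[CH2:1][C:6](C)=[C:3]1CO`

`C=C/[CH:8]=[N+:5](/C)[CH2-:1].C[C:6]#[C:3]C(F)(F)F>>C=C[C@H:8]1[N:5](C)[CH2:1][C:6](C)=[C:3]1C(F)(F)F`

The two reactions shown share their class: either one, taken from left to right as drawn, is a 1,3-dipolar cycloaddition of an azomethine ylide to an alkyne.

The hydroxymethyl member and the trifluoromethyl member both start from one azomethine ylide. In it, C8 is double-bonded to N5 and bears a vinyl group, N5 carries the positive formal charge, and the methylene end C1, bonded to N5, carries the negative one. The partner on the left-hand side of each reaction is an alkyne with the triple bond C3-C6 and a methyl group on C6. On the right-hand side of each stands one neutral molecule with a five-membered ring of C8, N5, C1, C6 and C3. In both members, the new bonds on that side are C8-C3 and C1-C6. C8-N5 drops to a single bond, and C3-C6 is drawn there as a double bond. No connection between two atoms is gone; the two formal charges are. The one group that is changed is the substituent on C3: hydroxymethyl in the hydroxymethyl member, trifluoromethyl in the trifluoromethyl member. On the left-hand side it sits on C3 as an atom of the triple bond. On the right-hand side it sits on C3 as a ring atom, which holds the new bond to C8 and the double bond to C6.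

The same structures, those optimised at B3LYP-D3(BJ)/def2-SVP, are used at both levels; what is compared throughout is the electronic reaction energy in the gas phase; both reaction energies are defined alike: the difference between the separate, relaxed molecules of the two sides, with the left-hand side subtracted; which member has the lower, that is the more negative, reaction energy is said only for differences above 1.0 kcal/mol. The hydroxymethyl member has a reaction energy of -77.8 kcal/mol at B3LYP-D3(BJ)/def2-SVP, the trifluoromethyl member one of -81.1 kcal/mol, so that the trifluoromethyl member lies 3.3 kcal/mol lower. At ωB97M-V/def2-TZVP the hydroxymethyl member shows a reaction energy of -82.4 kcal/mol, the trifluoromethyl member one of -86.1 kcal/mol: a difference of 3.7 kcal/mol, and the trifluoromethyl member lies lower. The trifluoromethyl member's reaction energy less the hydroxymethyl member's equals the energy of an exchange on paper, in which the trifluoromethyl member's reaction runs forwards and the hydroxymethyl member's backwards. The step from B3LYP-D3(BJ)/def2-SVP to ωB97M-V/def2-TZVP changes the reaction energy of the hydroxymethyl member by -4.6 kcal/mol and that of the trifluoromethyl member by -5.0 kcal/mol; that takes the difference from -3.3 kcal/mol to -3.7 kcal/mol: a change of 0.4 kcal/mol. For this class the count runs over 545 pairs, which draw on 374 reactions: signs aside, the median is 3.6 kcal/mol for a reaction energy's shift and 0.8 kcal/mol for a difference's change, and 1.9 kcal/mol bounds the change in eight pairs out of ten; a lower member can be named at B3LYP-D3(BJ)/def2-SVP in 468 pairs: at ωB97M-V/def2-TZVP the same member is lower in 447, the other in none, and the call is too close in 21; that count includes this pair. For a pair of the class that was not counted, the difference at B3LYP-D3(BJ)/def2-SVP serves as the estimate at ωB97M-V/def2-TZVP, to within 1.9 kcal/mol eight times out of ten; in 447 of the 468 ranked pairs the lower member stays the same; single reaction energies are shifted at least twice as much, 3.6 kcal/mol against 0.8 kcal/mol in the median; the 1.9 kcal/mol reflects how the differences scatter, not how accurate either level is. Carried over unchanged, this pair's difference would be off by 0.4 kcal/mol, within the 1.9 kcal/mol allowed; and the trifluoromethyl member keeps the lower reaction energy from B3LYP-D3(BJ)/def2-SVP to ωB97M-V/def2-TZVP.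

How often such an estimate holds was counted on some computed cases of the class; for further cases it may hold less often.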